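How far along its path does the saddle point of this step lie, and where does that place the step among others of its class?

Start at the reactant end of the path, before any bond has started to change. The reaction as drawn is `CCC[C:5]#[N+:7][S-:4].c1cc([C:2]#[CH:8])co1>>CCC[c:5]1[n:7][s:4][c:2](-c2ccoc2)[cH:8]1`. The step drawn here, read from left to right, is a 1,3-dipolar cycloaddition of a nitrile sulfide to an alkyne.

The nitrile sulfide `CCC[C:5]#[N+:7][S-:4]` is an open chain of three reacting atoms: C5, N7 and S4, in that order. C5 is joined to N7 by a triple bond, and N7 is joined to S4 by a single bond. N7 carries a formal positive charge and S4 a formal negative charge. S4 is the end of the chain and has no other neighbour. C5 bears a straight propyl chain through its methylene end, and N7 bears no group of its own.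

The alkyne `c1cc([C:2]#[CH:8])co1` offers two reacting atoms, C2 and C8, joined by a triple bond. C8 is the terminal carbon and bears one hydrogen. C2 bears a furan ring, attached through a ring carbon that is not itself bonded to the ring oxygen. Both neighbours of that ring carbon are ring carbons with a hydrogen each. No bond of the furan ring stands among those that change.

Two bonds form, and none breaks. C5-C8 forms between the carbon bearing the propyl chain and the terminal alkyne carbon. S4-C2 forms between the sulfur end of the chain and the carbon bearing the furan ring. C5-N7 and C8-C2 are triple as drawn on the left. In the product each stands inside the new ring, the order of each goes down, and each atom pair stays joined. The nitrogen-sulfur bond stands on both sides of the arrow.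

The product `CCC[c:5]1[cH:8][c:2](-c2ccoc2)[s:4][n:7]1` holds a five-membered ring of three carbons, one nitrogen and one sulfur. Going round it, the atoms run C5, N7, S4, C2, C8 and back to C5. C8 keeps its hydrogen and stands between C5 and C2. The propyl chain stays on C5, next to N7, and the furan ring stays on C2, next to S4.

Energies are electronic, at B3LYP-D3(BJ)/def2-SVP in the gas phase, counted from the complex of the two partners; how far a bond has come means the share made of its change in Wiberg bond order between the path's two ends. The barrier comes to 15.1 kcal/mol, the reaction energy to -71.7 kcal/mol. At the saddle point C5-C8 measures 2.24 Å (bond order 0.25) and S4-C2 measures 2.90 Å (bond order 0.19). At the saddle point the two forming bonds have come 18% of their way on the mean; its class, 205 steps computed alike, has a median of 18%, with eight of ten from 16% to 20%: this step lies inside that span. Cut in two at their median reaction energy, -75.4 kcal/mol, these steps part so: the more downhill half has its saddle points at a median of 17%, the other half at 19%: in this class the bonds have come less far at the saddle points of the more downhill steps; this step is of the less downhill half. Its class beside two others computed alike, in the order of their median reaction energies; each gives that median and the median of how far the bonds have come at the saddle points: this step's class, 205 steps: -75.4 kcal/mol, 18%; a Wolff rearrangement, 90 steps: -23.2 kcal/mol, 40%; an electrocyclic ring opening of a cyclobutenone to a vinylketene, 632 steps: -1.5 kcal/mol, 59%. At the more reliable ωB97M-V/def2-TZVP the median reaction energy for this step's class would be about -83 kcal/mol in place of -75.4 kcal/mol. At ωB97M-V/def2-TZVP the median reaction energy for the Wolff rearrangement would be about -33 kcal/mol in place of -23.2 kcal/mol.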